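Exam question: trace the step `Brc1ccc([C@@H:9]2[CH:2]=[CH:7][O:6]2)cc1>>Brc1ccc(/[CH:9]=[CH:2]\[CH:7]=[O:6])cc1` from its drawn structures to its transition state and its end point.

On the left, C9 carries a bromophenyl group and one hydrogen, and it is bonded to O6 and C2. C2 and C7 each carry one hydrogen and are joined by the double bond of the ring. O6 bridges C7 and C9. The reactant therefore contains a four-membered ring with one oxygen in it, and the aryl group is the only substituent on that ring apart from hydrogens. On the right, an open chain runs from the aryl group through C9, C2 and C7 to O6, and C7 is now an aldehyde carbon.

Comparing the two sides bond by bond, O6-C9 breaks. O6-C7 rises to a double bond. C2-C9 rises to a double bond. C7-C2 drops to a single bond. The bromine and the benzene ring stay as drawn.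

The step drawn here, read from left to right, is a four-electron ring opening of a 2H-oxete.

Throughout, by bond order is meant the Wiberg bond order in the IAO basis, by charge the IAO charge, at B3LYP-D3(BJ)/def2-SVP.

Several matters are open. Do the four bonds change in one sweep, or does the path pass through distinct stages? How far has the breaking bond stretched at the transition state, and how far have the other three come? Does charge gather on O6 or on C9 as these atoms part? How high is the climb, and where does the step end?

Along the path the bonds change in one stage.

For the breaking bond, the calculation has O6-C9 measuring 1.48 Å at the reactant end of the path and O6-C9 measuring 2.08 Å at the transition state. O6-C9 has made 57% of its change in bond order, with an O6-C9 bond order of 0.43. The remaining bonds of the saddle point show an O6-C7 bond order of 1.38, a C2-C9 bond order of 1.19 and a C7-C2 bond order of 1.52.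

Where between reactant and product does this structure lie? The saddle point is central.

Turning to the charges, O6 carries -0.37 e on O6 at the reactant end of the path and -0.44 e on O6 at the transition state. Its former partner C9 carries 0.11 e on C9 at the reactant end of the path and 0.10 e on C9 at the transition state.

Now the energies. Energies are given in electronic energy at PBE0-D3(BJ)/def2-TZVP//B3LYP-D3(BJ)/def2-SVP in the gas phase, unless something else is named, and a barrier is counted from the reactant at its lowest located minimum.

To reach the saddle point, the reactant has to pass a 27.0 kcal/mol barrier in electronic energy above the reactant at its lowest located minimum at PBE0-D3(BJ)/def2-TZVP//B3LYP-D3(BJ)/def2-SVP in the gas phase.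

The open-chain aldehyde closes the step with a reaction energy in electronic energy between the separate, relaxed molecules of the two sides at PBE0-D3(BJ)/def2-TZVP//B3LYP-D3(BJ)/def2-SVP in the gas phase that comes to -24.4 kcal/mol.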